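The reactant end of the path holds two intact molecules, `[BH3-][NH3+]` and `CCOC(=O)C(C)(C)C=O`. With labels on the reacting atoms, the step is drawn as `[BH3-:9][NH3+:5].CCOC(=O)C(C)(C)[CH:3]=[O:7]>>[BH2:9][NH2:5].CCOC(=O)C(C)(C)[CH2:3][OH:7]`. As drawn, from left to right, this step is a transfer of two hydrogens from an amine borane to a carbonyl group.

In the amine borane, B9 and N5 are bonded to each other, each carrying three hydrogens and a formal charge: minus on boron, plus on nitrogen. H9 is one of the hydrogens on B9, and H5 is one of those on N5. In the aldehyde, C3 carries one hydrogen and a double bond to O7. Its remaining bond goes to a carbon with two methyl groups and an ethyl ester group. The ester group stays as drawn on both sides.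

The drawing sends H9 from B9 to C3 and H5 from N5 to O7. Two bonds form, H9-C3 and H5-O7. Two bonds break, B9-H9 and H5-N5. C3-O7 drops to a single bond. Each hydrogen thus leaves one of the two bonded atoms, boron or nitrogen, and lands on one of the two atoms of the carbonyl group. What stays open is where the transition state lies, how high it stands and in what order these bonds change.

The path can be followed by its energies and by the four bonds. Throughout, energies are given in electronic energy at B3LYP-D3(BJ)/def2-SVP in the gas phase, unless something else is named, and a barrier is counted from the complex of the two partners. By bond order is meant the Wiberg bond order in the IAO basis. The atoms to look at are H5 and H9: at 25% of the stretch of the path in which the bonds change the electronic energy at B3LYP-D3(BJ)/def2-SVP in the gas phase is 9.2 kcal/mol above the complex of the two partners, with H5-O7 at 1.58 Å (bond order 0.14), H9-C3 at 1.70 Å (0.17), H5-N5 at 1.06 Å (0.75), B9-H9 at 1.25 Å (0.77).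

Where does the transition state lie? The transition state lies at 41% of the stretch of the path in which the bonds change.

How high does it stand? The computed climb comes out as a barrier of 11.0 kcal/mol in electronic energy above the complex of the two partners at B3LYP-D3(BJ)/def2-SVP in the gas phase. Beside it stands a barrier of 13.7 kcal/mol in electronic energy above the complex of the two partners at ωB97M-V/def2-TZVP//B3LYP-D3(BJ)/def2-SVP in the gas phase.

How far have the four bonds come there? The four forming and breaking bonds have made 35% of their change in bond order at the transition state, on average: by that measure (under 40% early, over 60% late) it is early; where it lies on the way, in per cent of the stretch, is another measure.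

Do H5-O7 and H5-N5, the two bonds at H5, change together or one after the other? Along the path H5-O7 and H5-N5 change together. In detail, H5-O7 reaches half of its change at 49% of the stretch of the path in which the bonds change, and H5-N5 reaches half of its change at 49% of that stretch.

Where do B9-H9 and H9-C3, the two bonds at H9, reach the middle of their change? B9-H9 reaches half of its change at 43% of that stretch, and H9-C3 reaches half of its change at 44% of that stretch.

The atoms to look at next are O7 and C3, the two atoms of the carbonyl group: at 50% of the stretch of the path in which the bonds change the electronic energy at B3LYP-D3(BJ)/def2-SVP in the gas phase is 7.9 kcal/mol above the complex of the two partners, with H5-O7 at 1.18 Å (bond order 0.48), H9-C3 at 1.26 Å (0.60), H5-N5 at 1.31 Å (0.41), B9-H9 at 1.47 Å (0.35). At 50% of that stretch the path is not yet at its end: the energy there lies 23.6 kcal/mol above the minimum at the product end of the path. The calculation gives a reaction energy of -15.7 kcal/mol in electronic energy between the minima at the two ends of the path at B3LYP-D3(BJ)/def2-SVP in the gas phase.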